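Notes to self on the nitrosyl shift that splits `O=[N:1][O:9][N:7](O)[OH:3]` into two copies of `O=NO`.

What the forecaster could see: the drawn structures, the bonds that change, the level and the medium. What it had no access to: any energy, any length, any bond order from the calculation. Whatever it said had to come from the drawing.

The drawing itself is quickly read. N7 carries three oxygens by single bonds. One of them is O9, which bridges to the nitrosyl nitrogen N1. Another is the hydroxyl oxygen O3. In the step, O9-N1 breaks and N7-O3 breaks, while O3-N1 forms. N7-O9 rises to a double bond. The reacting atoms N1, O9, N7 and O3 close a ring of four atoms at the transition state, and the whole reaction is `O=[N:1][O:9][N:7](O)[OH:3]>>O[N:7]=[O:9].O=[N:1][OH:3]`.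

Now the forecast. The forecaster reasoned that the nitrogen-oxygen single bonds of the reactant are weak. It reasoned that two product molecules with a nitrogen-oxygen double bond each should lie at much lower energy, and that this pull should move the transition state toward the reactant side. Against that, the forecaster argued that N1 would have to bend over before O3 could reach it, so that a four-membered array should not come very early. The forecaster concluded that the transition state would be central. For the barrier, the forecaster thought that weak bonds, a lone pair on O3 ready to attack N1 and the thermodynamic pull should keep the cost down. For the lengths, it reasoned that N7-O3 would start as an ordinary single bond and be stretched but not severed at the saddle point. O9-N1 was expected to start out longer and to be the longer of the two breaking bonds at the saddle point as well.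

On to the calculation, geometry to begin with. The minimum on the reactant side has O9-N1 measuring 1.53 Å at the reactant end of the path and N7-O3 measuring 1.40 Å. At the saddle point the optimised structure has O9-N1 measuring 2.00 Å at the transition state. For this bridging bond, the forecast of 1.90 Å for O9-N1 came out 0.10 Å too short, which counts as a hit. The hydroxyl side comes next, with N7-O3 measuring 1.79 Å. The forecast of 1.80 Å for N7-O3 came out 0.01 Å too long, which counts as a hit. The new contact completes the ring, with O3-N1 measuring 2.14 Å, against O3-N1 measuring 1.38 Å at the product end of the path. The saddle point carries a single imaginary frequency of 397i cm-1, and N7-O3 makes up 74% of the stretching of the three forming and breaking bonds in the imaginary mode.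

How far have the bonds come? A convention for later: the bond orders are of Wiberg's kind, in the IAO basis and the charges are IAO charges, at B3LYP-D3(BJ)/def2-SVP. In these terms O9-N1 stands at 61% of its change in bond order at the transition state, and N7-O3 stands at 44% of its change in bond order. For the forming bond, O3-N1 stands at 30% of its change in bond order. N7-O9 shows a bond order of 1.47 for N7-O9. Over the set, the three forming and breaking bonds have made 45% of their change in bond order on average, with a synchronicity of 0.82 at the transition state. As to where the saddle point sits along the path, the blind forecast that the transition state would be central holds: the saddle point is central. Also worth noting: the path runs in one stage.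

Energies close the notes. Convention: unless something else is named, an energy here is an electronic energy at ωB97M-V/def2-TZVP on geometries from B3LYP-D3(BJ)/def2-SVP in the gas phase, and a barrier is counted from the minimum at the reactant end of the path. The two ends of the path are separated by a reaction energy in electronic energy between the minima at the two ends of the path at ωB97M-V/def2-TZVP//B3LYP-D3(BJ)/def2-SVP in the gas phase that comes to -36.7 kcal/mol. The height depends on the functional. The geometry level itself yields a barrier of 15.3 kcal/mol in electronic energy above the minimum at the reactant end of the path at B3LYP-D3(BJ)/def2-SVP in the gas phase. A single point on the same geometries yields a barrier of 29.4 kcal/mol in electronic energy above the minimum at the reactant end of the path at M06-2X/def2-TZVP//B3LYP-D3(BJ)/def2-SVP in the gas phase. The reference number for these notes is a barrier of 24.9 kcal/mol in electronic energy above the minimum at the reactant end of the path at ωB97M-V/def2-TZVP//B3LYP-D3(BJ)/def2-SVP in the gas phase. On the height, the blind forecast of 19.0 kcal/mol for the barrier in electronic energy above the minimum at the reactant end of the path at ωB97M-V/def2-TZVP//B3LYP-D3(BJ)/def2-SVP in the gas phase came out 5.9 kcal/mol too low.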